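Notes to self on one small step, starting from the drawing: `CCO[CH2:9][C:2][O:7]C>>CCO/[CH:9]=[CH:2]\[O:7]C`. On the left, C2 has two neighbours, the methoxy oxygen O7 and the carbon C9. C9 is a methylene carbon: it holds the ethoxy oxygen, H9 and a second hydrogen. On the right, C9 and C2 each keep their oxygen group and each carry one hydrogen, and a double bond joins them.

As drawn, from left to right, this step is a 1,2-shift of hydrogen in a singlet carbene.

So H9-C9 breaks, H9-C2 forms and C9-C2 rises to a double bond. The saddle point and the minima on both sides were optimised at B3LYP-D3(BJ)/def2-SVP, and each other level in these notes is a single point on those structures. Two things are open for me here. How high is the barrier for moving H9 across? And how far do the numbers differ from level to level?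

Unless the sentence names something else, read every energy as electronic energy at B3LYP-D3(BJ)/def2-SVP in the gas phase and every barrier as measured from the reactant at its lowest located minimum. Moving H9 over to C2 takes a barrier of 14.9 kcal/mol at B3LYP-D3(BJ)/def2-SVP in the gas phase, in electronic energy, above the reactant at its lowest located minimum. The first single point comes to a barrier of 15.9 kcal/mol at M06-2X/6-311+G(d,p)//B3LYP-D3(BJ)/def2-SVP in the gas phase, in electronic energy, above the reactant at its lowest located minimum. A second single point gives a barrier of 12.7 kcal/mol at PBE0-D3(BJ)/def2-SVP//B3LYP-D3(BJ)/def2-SVP in the gas phase, in electronic energy, above the reactant at its lowest located minimum. The third brings a barrier of 15.9 kcal/mol at ωB97M-V/def2-TZVP//B3LYP-D3(BJ)/def2-SVP in the gas phase, in electronic energy, above the reactant at its lowest located minimum.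

Now the product end of the path: where does it lie against the reactant? The geometry's own level has a reaction energy of -49.6 kcal/mol at B3LYP-D3(BJ)/def2-SVP in the gas phase, in electronic energy, between the reactant and the product, each at its lowest located minimum. The first single point has a reaction energy of -47.9 kcal/mol at M06-2X/6-311+G(d,p)//B3LYP-D3(BJ)/def2-SVP in the gas phase, in electronic energy, between the reactant and the product, each at its lowest located minimum. The second has a reaction energy of -50.9 kcal/mol at PBE0-D3(BJ)/def2-SVP//B3LYP-D3(BJ)/def2-SVP in the gas phase, in electronic energy, between the reactant and the product, each at its lowest located minimum. The third has a reaction energy of -46.2 kcal/mol at ωB97M-V/def2-TZVP//B3LYP-D3(BJ)/def2-SVP in the gas phase, in electronic energy, between the reactant and the product, each at its lowest located minimum.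

Back to the barrier, taking the single points one at a time in the same sequence, each set against the level of the geometry. To begin with, going from B3LYP-D3(BJ)/def2-SVP to M06-2X/6-311+G(d,p)//B3LYP-D3(BJ)/def2-SVP, in electronic energy in the gas phase, moves the barrier, counted from the reactant at its lowest located minimum, by 1.0 kcal/mol: the two values count as about the same. Next, going from B3LYP-D3(BJ)/def2-SVP to PBE0-D3(BJ)/def2-SVP//B3LYP-D3(BJ)/def2-SVP, in electronic energy in the gas phase, lowers the barrier, counted from the reactant at its lowest located minimum, by 2.2 kcal/mol. And for the third, going from B3LYP-D3(BJ)/def2-SVP to ωB97M-V/def2-TZVP//B3LYP-D3(BJ)/def2-SVP, in electronic energy in the gas phase, moves the barrier, counted from the reactant at its lowest located minimum, by 1.0 kcal/mol: the two values count as about the same.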